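The methoxymethyl member is drawn as `[CH:3]#[N+:7][CH2-:9].COC[C:4]#[CH:6]>>COC[C:4]1=[CH:6][CH:3]=[N:7][CH2:9]1`, and the 4-fluorophenyl member as `[CH:3]#[N+:7][CH2-:9].Fc1ccc([C:4]#[CH:6])cc1>>Fc1ccc([C:4]2=[CH:6][CH:3]=[N:7][CH2:9]2)cc1`. As drawn, from left to right, either reaction is a 1,3-dipolar cycloaddition of a nitrile ylide to an alkyne.

A single group separates the two reactions: on C4 of the alkyne, the methoxymethyl member carries a methoxymethyl group and the 4-fluorophenyl member a 4-fluorophenyl group. The nitrile ylide is one and the same molecule in both. In it, C3, which bears one hydrogen, is triple-bonded to the positively charged N7, and N7 is bonded to the negatively charged methylene carbon C9. The other partner is in each case a terminal alkyne, with the triple bond C6-C4 and one hydrogen on C6. In the methoxymethyl group, a methylene carbon links C4 to an ether oxygen that bears a methyl group. In the 4-fluorophenyl group, one carbon of a benzene ring is bonded to C4, and fluorine stands para to that carbon. In both reactions two bonds form, C3-C6 and C9-C4, and none breaks. C6-C4 drops to a double bond. The changed group stands directly on C4, an atom of the new bond C9-C4. Each product is a neutral five-membered ring with one nitrogen atom and two double bonds. In that ring, C4 is double-bonded to C6 and C3 to N7, while C9 is a methylene carbon between N7 and C4.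

The barriers are given in electronic energy, in the gas phase; either member's barrier starts from the separated molecules; at 1.0 kcal/mol or less a gap counts as too close to call; both levels use one set of geometries, optimised at B3LYP-D3(BJ)/def2-SVP. At B3LYP-D3(BJ)/def2-SVP the barrier is 5.4 kcal/mol for the methoxymethyl member and 6.4 kcal/mol for the 4-fluorophenyl member, a gap of 1.0 kcal/mol: too close to call. At B3LYP-D3(BJ)/def2-TZVP the calculation gives 6.7 kcal/mol for the methoxymethyl member and 7.9 kcal/mol for the 4-fluorophenyl member, a gap of 1.2 kcal/mol with the methoxymethyl member as the lower. Between B3LYP-D3(BJ)/def2-SVP and B3LYP-D3(BJ)/def2-TZVP the two barriers move by +1.3 kcal/mol (the methoxymethyl member) and +1.5 kcal/mol (the 4-fluorophenyl member); taken as the 4-fluorophenyl member's barrier less the methoxymethyl member's, the gap is +1.0 kcal/mol at B3LYP-D3(BJ)/def2-SVP and +1.2 kcal/mol at B3LYP-D3(BJ)/def2-TZVP, a move of 0.2 kcal/mol. Among 242 counted pairs that 245 reactions of the class form, a gap moves by 0.2 kcal/mol in the median where a barrier moves by 1.6 kcal/mol (sizes alone), and by 0.6 kcal/mol or less in eight pairs of ten; of the 167 pairs with a called gap at B3LYP-D3(BJ)/def2-SVP the order is the same at B3LYP-D3(BJ)/def2-TZVP for 149, the other way round for none and too close to call for 18; this pair is one of those counted. As for a further pair of this class, the gap at B3LYP-D3(BJ)/def2-TZVP is usually found within 0.6 kcal/mol of the gap at B3LYP-D3(BJ)/def2-SVP; the barriers themselves move at least twice as far: 1.6 kcal/mol in the median against 0.2 kcal/mol; none of these numbers says how accurate either level is. This pair's gap moves by 0.2 kcal/mol, within the allowance of 0.6 kcal/mol; too close to call at B3LYP-D3(BJ)/def2-SVP, the pair's order is called at B3LYP-D3(BJ)/def2-TZVP: the methoxymethyl member has the lower barrier.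

How often such an estimate holds was counted on some computed cases of the class; for further cases it may hold less often.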